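Question: for the step `C/[N+:5]([O-:3])=[CH:2]/c1ccccc1F.CC(=O)[C:7]#[CH:1]>>CC(=O)[C:7]1=[CH:1][O:3][N:5](C)[C@@H:2]1c1ccccc1F`, what barrier and what reaction energy does each level of theory give when the structures stay those of the optimisation, and how far does each barrier lie from that of the geometry's own level?

The bonds change in a ring of five atoms at the saddle point: C2, N5, O3, C1 and C7. In the first molecule, C2 carries the fluorophenyl ring and is double-bonded to N5; N5 carries a methyl group and O3, with a positive formal charge on N5 and a negative one on O3. In the second molecule, C7 and C1 are joined by a triple bond; C7 carries the acetyl group and C1 a hydrogen. Two bonds form, C2-C7 and O3-C1. C2-N5 drops to a single bond, and C7-C1 ends as the double bond of the product. The product holds a five-membered ring in which nitrogen and oxygen are neighbours, and its formal charges are gone. The step drawn here, read from left to right, is a 1,3-dipolar cycloaddition of a nitrone to an alkyne.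

The saddle point and the minima on both sides were optimised at B3LYP-D3(BJ)/def2-SVP in the gas phase; every other level below is a single point on those geometries. How high does the saddle point stand, what does the whole step yield, and how far do these numbers differ from level to level? Throughout, energies are given in electronic energy at B3LYP-D3(BJ)/def2-SVP in the gas phase and a barrier is counted from the separated molecules, unless something else is named.

The calculation finds a barrier that comes to 4.6 kcal/mol in electronic energy above the separated molecules at B3LYP-D3(BJ)/def2-SVP in the gas phase. The whole step carries a reaction energy of -51.8 kcal/mol in electronic energy between the separate, relaxed molecules of the two sides at B3LYP-D3(BJ)/def2-SVP in the gas phase.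

The first single point uses B3LYP/def2-SVP, with the same basis set as the geometry's own level. What becomes of the saddle point here? The computed answer is a barrier that comes to 14.4 kcal/mol in electronic energy above the separated molecules at B3LYP/def2-SVP//B3LYP-D3(BJ)/def2-SVP in the gas phase. For the step as a whole there is a reaction energy of -42.8 kcal/mol in electronic energy between the separate, relaxed molecules of the two sides at B3LYP/def2-SVP//B3LYP-D3(BJ)/def2-SVP in the gas phase. Set against B3LYP-D3(BJ)/def2-SVP, B3LYP/def2-SVP//B3LYP-D3(BJ)/def2-SVP raises the barrier, counted from the separated molecules, by 9.8 kcal/mol; both barriers are in electronic energy in the gas phase.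

The next functional comes with that same basis set, as ωB97X-D/def2-SVP. How high is the saddle point now? This single point yields a barrier that comes to 6.9 kcal/mol in electronic energy above the separated molecules at ωB97X-D/def2-SVP//B3LYP-D3(BJ)/def2-SVP in the gas phase. The two sides of the step stand apart by a reaction energy of -58.3 kcal/mol in electronic energy between the separate, relaxed molecules of the two sides at ωB97X-D/def2-SVP//B3LYP-D3(BJ)/def2-SVP in the gas phase. Set against B3LYP-D3(BJ)/def2-SVP, ωB97X-D/def2-SVP//B3LYP-D3(BJ)/def2-SVP raises the barrier, counted from the separated molecules, by 2.3 kcal/mol; both barriers are in electronic energy in the gas phase.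

The last single point keeps that functional and changes the basis set. What stands there for the saddle point and for the step? The saddle point comes out with a barrier that comes to 11.8 kcal/mol in electronic energy above the separated molecules at ωB97X-D/def2-TZVP//B3LYP-D3(BJ)/def2-SVP in the gas phase. The step as a whole has a reaction energy of -50.5 kcal/mol in electronic energy between the separate, relaxed molecules of the two sides at ωB97X-D/def2-TZVP//B3LYP-D3(BJ)/def2-SVP in the gas phase. Set against B3LYP-D3(BJ)/def2-SVP, ωB97X-D/def2-TZVP//B3LYP-D3(BJ)/def2-SVP raises the barrier, counted from the separated molecules, by 7.2 kcal/mol; both barriers are in electronic energy in the gas phase.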